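I start from the bonds that have to change in `O=[C:3]1[CH2:9][C@@:5](c2ccccc2)(c2ccc(Cl)cc2)[O:7]1>>O=[C:3]=[O:7].Clc1ccc([C:5](c2ccccc2)=[CH2:9])cc1`. C9-C3 breaks. C5-O7 breaks. C9-C5 rises to a double bond. O7-C3 rises to a double bond. The ring as drawn has four atoms, C3, C9, C5 and O7, and all four of its bonds are on my list. C3 also carries a carbonyl oxygen, and that oxygen stays with it. C5 carries a phenyl ring and a chlorophenyl ring, and both stay with it. C9 is the methylene end. I now read the products: C3 leaves with both oxygens as `O=C=O`, while C5 and C9 remain joined in `C=C(c1ccccc1)c1ccc(Cl)cc1`. As drawn, from left to right, this step is a loss of carbon dioxide from a beta-lactone ([2+2] cycloreversion to an alkene).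

Now I need energies, and an energy needs a level. The saddle point and the minima on both sides were optimised at B3LYP-D3(BJ)/def2-SVP. I keep those geometries from here on. Every other level is a single-point energy on them. How high is the barrier at the geometry's own level? How large is the shift at each other level? And what does each level give for the reaction energy? I take these in turn.

Barriers are counted from the reactant at its lowest located minimum; unless something else is named they are given in electronic energy, in the gas phase, at B3LYP-D3(BJ)/def2-SVP. For the geometry's own level, the calculation has a 27.0 kcal/mol barrier in electronic energy above the reactant at its lowest located minimum at B3LYP-D3(BJ)/def2-SVP in the gas phase. For the whole step I note a reaction energy of -12.1 kcal/mol in electronic energy between the separate, relaxed molecules of the two sides at B3LYP-D3(BJ)/def2-SVP in the gas phase.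

Next I change the functional and keep the basis set. What does that level make of this same saddle point? It returns a 32.8 kcal/mol barrier in electronic energy above the reactant at its lowest located minimum at PBE0-D3(BJ)/def2-SVP//B3LYP-D3(BJ)/def2-SVP in the gas phase. Set against B3LYP-D3(BJ)/def2-SVP, PBE0-D3(BJ)/def2-SVP//B3LYP-D3(BJ)/def2-SVP raises the barrier, counted from the reactant at its lowest located minimum, by 5.7 kcal/mol, both in electronic energy in the gas phase. For the whole step I write down a reaction energy of -5.3 kcal/mol in electronic energy between the separate, relaxed molecules of the two sides at PBE0-D3(BJ)/def2-SVP//B3LYP-D3(BJ)/def2-SVP in the gas phase.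

One functional remains, and it comes with two basis sets. With the first of them, the saddle point comes out at a 37.7 kcal/mol barrier in electronic energy above the reactant at its lowest located minimum at M06-2X/6-31G(d)//B3LYP-D3(BJ)/def2-SVP in the gas phase. Set against B3LYP-D3(BJ)/def2-SVP, M06-2X/6-31G(d)//B3LYP-D3(BJ)/def2-SVP raises the barrier, counted from the reactant at its lowest located minimum, by 10.7 kcal/mol, both in electronic energy in the gas phase. The step as a whole stands at a reaction energy of -7.3 kcal/mol in electronic energy between the separate, relaxed molecules of the two sides at M06-2X/6-31G(d)//B3LYP-D3(BJ)/def2-SVP in the gas phase.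

Then I hold that functional and swap the basis set. What do I get for the same two quantities? The whole step comes to a reaction energy of -12.3 kcal/mol in electronic energy between the separate, relaxed molecules of the two sides at M06-2X/6-311+G(d,p)//B3LYP-D3(BJ)/def2-SVP in the gas phase. The saddle point stands at a 34.2 kcal/mol barrier in electronic energy above the reactant at its lowest located minimum at M06-2X/6-311+G(d,p)//B3LYP-D3(BJ)/def2-SVP in the gas phase. Set against B3LYP-D3(BJ)/def2-SVP, M06-2X/6-311+G(d,p)//B3LYP-D3(BJ)/def2-SVP raises the barrier, counted from the reactant at its lowest located minimum, by 7.2 kcal/mol, both in electronic energy in the gas phase.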